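Start with the drawings. The methylsulfonyl member is drawn as `CS(=O)(=O)[N:2]=[N+:9]=[N-:8].C/[CH:3]=[CH:6]\OC(F)(F)F>>CS(=O)(=O)[N:2]1[N:9]=[N:8][C@@H:3](C)[C@H:6]1OC(F)(F)F`, and the methyl member as `C[N:2]=[N+:9]=[N-:8].C/[CH:3]=[CH:6]\OC(F)(F)F>>C[N:2]1[N:9]=[N:8][C@@H:3](C)[C@H:6]1OC(F)(F)F`. The enol ether is the same in both, and only the azide differs. The varied group stands directly on N2, a reacting atom. N9 is the middle nitrogen and N8 the other end of the azide. C6 carries the trifluoromethoxy group through its oxygen, and C3 carries a methyl group. Two bonds form: N2-C6 and N8-C3. The product is a five-membered ring made of N2, N9, N8, C3 and C6.

From these structures the forecaster reasoned that the oxygen on C6 would push electron density into the double bond. It expected the filled orbital of the alkene and the empty orbital of the azide to govern the step. The forecaster thought that lowering that empty orbital should lower the barrier. A methyl group on N2 would leave the azide comparatively electron-rich and its empty orbital high. A methylsulfonyl group should pull density out of the azide and bring that orbital down substantially. The forecaster concluded that the methylsulfonyl member would have the clearly lower barrier, and that the margin would be the one typical for going from an alkyl to a sulfonyl azide.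

Here the level is ωB97M-V/def2-TZVP//B3LYP-D3(BJ)/def2-SVP in the gas phase, energies are told in electronic energy and a barrier is measured from the separated molecules, save where something else is named. The blind forecast that the methylsulfonyl member would have the lower barrier does not hold: the barrier in electronic energy above the separated molecules at ωB97M-V/def2-TZVP//B3LYP-D3(BJ)/def2-SVP in the gas phase for the methyl member, 20.7 kcal/mol, is lower than that for the methylsulfonyl member, 23.2 kcal/mol. Concerning the size of the gap, the blind forecast of 6.0 kcal/mol for the gap by which the methylsulfonyl member would lie below the other, both barriers taken in electronic energy above the separated molecules at ωB97M-V/def2-TZVP//B3LYP-D3(BJ)/def2-SVP in the gas phase, came out 8.5 kcal/mol too large. Put from one member to the other, the barrier in electronic energy above the separated molecules at ωB97M-V/def2-TZVP//B3LYP-D3(BJ)/def2-SVP in the gas phase of the methyl member lies 2.5 kcal/mol below that of the methylsulfonyl member.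

Now the two transition states, one bond at a time. The varied group stands on N2. The bond to ask about next is N2-C6. Bond orders are Wiberg bond orders in the IAO basis, at B3LYP-D3(BJ)/def2-SVP. In the optimised structures, N2-C6 at the transition state of the methylsulfonyl member, 2.22 Å, is longer than that bond at the transition state of the methyl member, 2.16 Å, and the share of its change in bond order that N2-C6 has made at the transition state of the methylsulfonyl member, 29%, and that at the transition state of the methyl member, 31%, are about the same.

The other new bond is N8-C3, at the opposite end of the azide. Here N8-C3 at the transition state of the methyl member, 2.12 Å, is longer than that bond at the transition state of the methylsulfonyl member, 2.01 Å, and the share of its change in bond order that N8-C3 has made at the transition state of the methylsulfonyl member, 44%, is larger than that at the transition state of the methyl member, 37%.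

Now each member by itself. Inside the methylsulfonyl member, N2-C6 at the transition state of the methylsulfonyl member, 2.22 Å, is longer than N8-C3, 2.01 Å, and N8-C3 is further along than N2-C6 at the transition state of the methylsulfonyl member. Inside the methyl member, N2-C6 at the transition state of the methyl member, 2.16 Å, is longer than N8-C3, 2.12 Å. Along the path, the transition state is early in both members.

As for where the step ends, the reaction energy in electronic energy between the separate, relaxed molecules of the two sides at ωB97M-V/def2-TZVP//B3LYP-D3(BJ)/def2-SVP in the gas phase for the methyl member, -36.6 kcal/mol, is lower than that for the methylsulfonyl member, -32.2 kcal/mol. One more look at the two members: the barrier in electronic energy above the separated molecules at B3LYP-D3(BJ)/def2-SVP in the gas phase for the methylsulfonyl member, 15.0 kcal/mol, and that for the methyl member, 14.3 kcal/mol, are about the same.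

Which way does the barrier go with the distances at the transition state in this pair?

In this pair the lower barrier in electronic energy above the separated molecules at ωB97M-V/def2-TZVP//B3LYP-D3(BJ)/def2-SVP in the gas phase goes with the longer N8-C3 distance at the transition state.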